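Student: Looking at this step, what stands on each reacting atom, and which bonds are new on the product side?

Tutor: The step as drawn is `C[C:9]#[N+:3][CH2-:8].CS(=O)(=O)/[N:7]=[CH:2]/C>>CS(=O)(=O)[N:7]1[CH2:8][N:3]=[C:9](C)[C@H:2]1C`. As drawn, from left to right, this step is a 1,3-dipolar cycloaddition of a nitrile ylide to an imine. Take the left-hand molecule of the pair. In the ylide, C9 carries a methyl group and is joined by a triple bond to N3, which bears the formal positive charge; N3 is bonded in turn to C8, a methylene end with the formal negative charge. In the imine, C2 carries a methyl group and a hydrogen, and N7, its partner in the double bond, carries the methanesulfonyl group through sulfur. That double bond is drawn as the E isomer. Two bonds are new on the product side. C9-C2 forms, joining the methyl-bearing carbon of the ylide to the imine carbon, and C8-N7 forms, joining the methylene end to the imine nitrogen. No pair of atoms loses its bond outright. C2-N7 drops to a single bond, and the triple bond between carbon and nitrogen of the ylide appears in the product as a double bond. Both formal charges are gone from the drawn product, a single five-membered ring with two nitrogens in it. C2 is drawn there as a stereocentre of one defined configuration.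

Geometries, harmonic frequencies and energies are all computed at B3LYP-D3(BJ)/def2-SVP in the gas phase; the two reaction energies told here are taken between the separate, relaxed molecules of the two sides, as the product side's energy less the reactant side's; in this class two molecules become one. The electronic reaction energy of this step, -66.7 kcal/mol, becomes -60.7 kcal/mol with zero-point energy: the correction amounts to +6.0 kcal/mol. Zero-point energy is what vibrations hold even at absolute zero; one molecule made from two has more vibrations than the two had together. Across all classes, over 22,029 computed steps in which two molecules become one (none larger than 28 non-hydrogen atoms), +4.5 kcal/mol is the median correction, and from +3.4 kcal/mol to +5.6 kcal/mol lie four in five; without a class to go by, the estimate is the electronic reaction energy plus 4.5 kcal/mol, give or take 1.1 kcal/mol. That count is mostly of cycloadditions, though, and a whole class of any kind can lie outside its margin. The 45 steps counted for this class have their median correction at +5.9 kcal/mol, and four in five of the corrections lie between +5.7 kcal/mol and +6.5 kcal/mol; the step told here stands inside that range. To estimate the reaction energy with zero-point energy of a further step of this class, add 5.9 kcal/mol to its electronic reaction energy and allow 0.6 kcal/mol, as far as that range reaches from the median; such a margin covers the correction alone and says nothing of how accurate either reaction energy is. For this step the coarser estimate is -62.2 kcal/mol, the computed value -60.7 kcal/mol: 1.5 kcal/mol away, outside the coarser rule's margin of 1.1 kcal/mol. With the class known, -66.7 kcal/mol plus 5.9 kcal/mol comes to -60.8 kcal/mol, which leaves 0.1 kcal/mol to the computed -60.7 kcal/mol, inside the class's margin of 0.6 kcal/mol; here the class's rule comes nearer.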